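Question: how high is the barrier of the reaction `C[c:8]1nc[cH:6][n:2][n:1]1.CC(C)[C:3]#[CH:9]>>CC(C)[c:3]1[cH:6]cn[c:8](C)[cH:9]1.[N:2]#[N:1]`, and how far does that number differ from one level of theory to the next?

In the six-membered ring of `C[c:8]1nc[cH:6][n:2][n:1]1`, which holds three nitrogens, a methyl group sits on C8 and a hydrogen on C6. C8 is bonded to N1 and to an unlabelled ring nitrogen, C6 is bonded to N2 and to an unlabelled ring carbon, and N1 and N2 are bonded to each other. In `[CH:9]#[C:3]C(C)C` the triple bond joins C3, which carries the isopropyl group, to C9, which carries a hydrogen. The drawing pairs the ends: C8-C9 forms, so the methyl-bearing carbon meets the hydrogen-bearing end of the alkyne, and C6-C3 forms, so the hydrogen-bearing ring carbon meets the isopropyl-bearing end. C8-N1 breaks and N2-C6 breaks, which frees N1 and N2 as `N#N`. What stays is the six-membered ring of `C[c:8]1[cH:9][c:3](C(C)C)[cH:6]cn1`, with one nitrogen in it, the methyl group on C8, the isopropyl group on C3, and C9 with its hydrogen between those two carbons.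

The step drawn here, read from left to right, is a Diels-Alder reaction of a triazine or pyridazine with an alkyne in which dinitrogen leaves in the same kinetic step. From the saddle point the path followed at this level leads down to the aromatic ring and dinitrogen and passes the bicyclic adduct's geometry without stopping at a minimum.

What does the barrier come to at the level of the geometry, what reaction energy goes with it, and what do the other two levels give on the same structures? The saddle point and the minima on both sides were optimised at B3LYP-D3(BJ)/def2-SVP, and each other level is a single point on those structures.

For the energies that come now, the level is B3LYP-D3(BJ)/def2-SVP in the gas phase, the energies are given in electronic energy and a barrier is counted from the separated molecules, unless something else is named. The calculation finds a barrier of 19.7 kcal/mol at B3LYP-D3(BJ)/def2-SVP in the gas phase, in electronic energy, above the separated molecules. Between the two sides stands a -96.8 kcal/mol reaction energy at B3LYP-D3(BJ)/def2-SVP in the gas phase, in electronic energy, between the separate, relaxed molecules of the two sides.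

The first single point yields a barrier of 23.2 kcal/mol at ωB97M-V/def2-TZVP//B3LYP-D3(BJ)/def2-SVP in the gas phase, in electronic energy, above the separated molecules. For the two sides it yields a -98.9 kcal/mol reaction energy at ωB97M-V/def2-TZVP//B3LYP-D3(BJ)/def2-SVP in the gas phase, in electronic energy, between the separate, relaxed molecules of the two sides. In electronic energy in the gas phase, the change from B3LYP-D3(BJ)/def2-SVP to ωB97M-V/def2-TZVP//B3LYP-D3(BJ)/def2-SVP raises the barrier, counted from the separated molecules, by 3.5 kcal/mol.

The second single point yields a barrier of 24.3 kcal/mol at ωB97X-D/6-311+G(d,p)//B3LYP-D3(BJ)/def2-SVP in the gas phase, in electronic energy, above the separated molecules. For the two sides it yields a -98.3 kcal/mol reaction energy at ωB97X-D/6-311+G(d,p)//B3LYP-D3(BJ)/def2-SVP in the gas phase, in electronic energy, between the separate, relaxed molecules of the two sides. In electronic energy in the gas phase, the change from B3LYP-D3(BJ)/def2-SVP to ωB97X-D/6-311+G(d,p)//B3LYP-D3(BJ)/def2-SVP raises the barrier, counted from the separated molecules, by 4.6 kcal/mol.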